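`C[Si](C)(C)Cc1ccc[n:3][c:4]1[N:2]=[N+:7]=[N-:5]>>C[Si](C)(C)Cc1ccc[n:3]2[c:4]1[n:2][n:7][n:5]2`

`FC(F)(F)Oc1ccc[n:3][c:4]1[N:2]=[N+:7]=[N-:5]>>FC(F)(F)Oc1ccc[n:3]2[n:5][n:7][n:2][c:4]12`

Taken from left to right as drawn, each of the two reactions is an azide-tetrazole ring closure.

One group separates the two structures: the (trimethylsilyl)methyl member has a (trimethylsilyl)methyl group on the pyridine ring, and the trifluoromethoxy member has a trifluoromethoxy group at that same ring position. On the left-hand side of each reaction stands a pyridine with its ring nitrogen N3 and, bonded to it, the ring carbon C4. C4 carries an azide chain, a row of three nitrogens: N2 on the ring carbon, N7 in the middle with a formal positive charge, and N5 at the open end with a formal negative charge. On the right-hand side the chain has closed onto the ring nitrogen, and a five-membered tetrazole ring of N3, C4, N2, N7 and N5 stands fused to the six-membered ring, sharing N3 and C4 with it. The right-hand side has one bond that the left-hand side lacks, N3-N5, in both reactions, and no bond is gone. C4-N2 gains double-bond character. On both sides of each reaction the changed group stands on the ring carbon bonded to C4. That places it next to an atom whose bonds change.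

The reaction energies compared are electronic ones, for the gas phase; at neither level is a structure relaxed again: reactants and products stand as optimised at B3LYP-D3(BJ)/def2-SVP; for both members the reaction energy is taken between the reactant and the product, each at its lowest located minimum, right-hand side less left-hand side; reaction energies are ranked with their signs, the more negative being the lower, and not ranked at 1.0 kcal/mol or less apart.

The reaction energies at B3LYP-D3(BJ)/def2-SVP are -0.9 kcal/mol (the (trimethylsilyl)methyl member) and 3.2 kcal/mol (the trifluoromethoxy member): a difference of 4.1 kcal/mol, and the (trimethylsilyl)methyl member lies lower.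

Taken at B3LYP-D3(BJ)/def2-TZVP, the reaction energy is -0.8 kcal/mol in the (trimethylsilyl)methyl member's case and 3.1 kcal/mol in the trifluoromethoxy member's; the difference comes to 3.9 kcal/mol, and the lower value belongs to the (trimethylsilyl)methyl member.

Run the trifluoromethoxy member's reaction forwards and the (trimethylsilyl)methyl member's backwards, on paper: the energy of that exchange is the trifluoromethoxy member's reaction energy less the (trimethylsilyl)methyl member's.

From B3LYP-D3(BJ)/def2-SVP to B3LYP-D3(BJ)/def2-TZVP, +0.1 kcal/mol is the shift of the (trimethylsilyl)methyl member's reaction energy and -0.1 kcal/mol that of the trifluoromethoxy member's: the difference goes from +4.1 kcal/mol to +3.9 kcal/mol, a change of 0.2 kcal/mol.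

The count for this class covers 447 pairs built from 391 reactions: the median sizes are 0.1 kcal/mol for the shift of a reaction energy and 0.1 kcal/mol for the change of a difference; in eight pairs out of ten the change stays at 0.3 kcal/mol or less; of 162 pairs with a lower member at B3LYP-D3(BJ)/def2-SVP, that member is still the lower at B3LYP-D3(BJ)/def2-TZVP in 153, the other one in none, and the call is too close in 9; this pair was itself counted for the class.

If a further pair from the class is to be judged, carry the difference at B3LYP-D3(BJ)/def2-SVP over unchanged; eight times out of ten the difference at B3LYP-D3(BJ)/def2-TZVP lies within 0.3 kcal/mol of that; the ranking is kept in 153 of 162 ranked pairs; in this class one reaction energy alone shifts no more than a difference changes: 0.1 kcal/mol against 0.1 kcal/mol in the median; whether either level is right in itself, these counts do not say.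

In this pair the difference changes by 0.2 kcal/mol, within the rule's 0.3 kcal/mol; the ranking is the same both times: the (trimethylsilyl)methyl member lies lower at B3LYP-D3(BJ)/def2-SVP and at B3LYP-D3(BJ)/def2-TZVP.

How often such an estimate holds was counted on some computed cases of the class; for further cases it may hold less often.

B3LYP-D3(BJ)/def2-TZVP puts the reaction energies too high: on the same geometries ωB97M-V/def2-TZVP gives -6.6 kcal/mol for the (trimethylsilyl)methyl member and -2.6 kcal/mol for the trifluoromethoxy member. In electronic energy the step for the trifluoromethoxy member is therefore downhill, not uphill.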